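`c1ccc([C:5]#[N+:1][CH2-:8])cc1.C[CH:6]=[O:3]`

Look at what stays the same in both reactions. You have the same partner each time, `c1ccc([C:5]#[N+:1][CH2-:8])cc1`, with the phenyl ring on C5, a formally positive N1 in the middle and a formally negative methylene end at C8. It meets a carbonyl group, with C6 double-bonded to O3. Here is the methyl case as drawn: `c1ccc([C:5]#[N+:1][CH2-:8])cc1.C[CH:6]=[O:3]>>C[C@@H:6]1[C:5](c2ccccc2)=[N:1][CH2:8][O:3]1`. In both reactions two bonds form, C5-C6 and C8-O3, while C6-O3 drops to a single bond and C5-N1 drops from a triple to a double bond. The drawn product carries a five-membered ring.

What changes, then? One group on C6: methyl in `C[CH:6]=[O:3]`, hydrogen in `[CH2:6]=[O:3]`. That group sits directly on an atom that gains a bond, C6 being one end of C5-C6. You now have two questions. What does the swap do to the barrier? And what happens to each new bond at the transition state?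

Take the energy to begin with. Energies are given in electronic energy at ωB97M-V/def2-TZVP//B3LYP-D3(BJ)/def2-SVP in the gas phase, unless something else is named, and a barrier is counted from the separated molecules. Going across the pair, from the hydrogen member to the methyl member the barrier in electronic energy above the separated molecules at ωB97M-V/def2-TZVP//B3LYP-D3(BJ)/def2-SVP in the gas phase goes up by 3.9 kcal/mol, from -3.0 kcal/mol to 0.9 kcal/mol.

What do the two transition states look like? The charges are IAO charges and the bond orders are of Wiberg's kind, in the IAO basis, at B3LYP-D3(BJ)/def2-SVP. The transition state is early in both members. Start with C5-C6, the bond that ends on the carbon carrying the changed group. How far has it come? The share of its change in bond order that C5-C6 has made at the transition state of the methyl member, 38%, is larger than that at the transition state of the hydrogen member, 28%.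

Now turn to C8-O3, the bond that ends on the oxygen. For the methyl member, C8-O3 has covered 17% of the way to its product bond order at the transition state of the methyl member. For the hydrogen member, C8-O3 has covered 12% of the way to its product bond order at the transition state of the hydrogen member. Which bond has come further in the methyl member? There, C5-C6 is further along than C8-O3 at the transition state of the methyl member.

What about the charges? Go back to the carbon carrying the group, and you find that the charge on C6 at the transition state of the methyl member, 0.20 e, is more positive than that at the transition state of the hydrogen member, 0.07 e. And at the other end of that bond, C5? The charge on C5 at the transition state of the hydrogen member, 0.04 e, and that at the transition state of the methyl member, 0.04 e, are about the same. Next look at the two ends of C8-O3. The methyl member shows a charge of -0.14 e on C8 at the transition state of the methyl member and a charge of -0.50 e on O3. The hydrogen member shows a charge of -0.16 e on C8 at the transition state of the hydrogen member and a charge of -0.48 e on O3.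

Where does each reaction end? Once the ring is closed, the reaction energy in electronic energy between the separate, relaxed molecules of the two sides at ωB97M-V/def2-TZVP//B3LYP-D3(BJ)/def2-SVP in the gas phase for the hydrogen member, -67.6 kcal/mol, is lower than that for the methyl member, -62.2 kcal/mol.

Now you can return to the two barriers for a final comparison, where the barrier in electronic energy above the separated molecules at B3LYP-D3(BJ)/def2-SVP in the gas phase for the methyl member, -1.0 kcal/mol, is higher than that for the hydrogen member, -5.1 kcal/mol.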